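Let us start with what the drawing gives us, the two molecules `Fc1ccc([C:1]#[N+:9][O-:6])cc1` and `C[C:2]#[C:4]C(F)(F)F`. In the first, a fluorophenyl ring sits on C1, C1 is triple-bonded to N9, and N9 carries O6. The formal charges are plus on N9 and minus on O6. In the second, the triple bond runs between C2 and C4. C2 carries a methyl group and C4 carries a trifluoromethyl group. Each alkyne carbon has a substituent, and the two substituents differ, so the two ends of the alkyne can be told apart.

Now look at the ends of the first molecule: C1 at one end and O6 at the other. Lay the alkyne across those two ends and a ring of five atoms closes. There are two ways to do that. Path 1 joins C1 to C2 and O6 to C4: `Fc1ccc([C:1]#[N+:9][O-:6])cc1.C[C:2]#[C:4]C(F)(F)F>>C[c:2]1[c:1](-c2ccc(F)cc2)[n:9][o:6][c:4]1C(F)(F)F`. Path 2 joins C1 to C4 and O6 to C2: `Fc1ccc([C:1]#[N+:9][O-:6])cc1.C[C:2]#[C:4]C(F)(F)F>>C[c:2]1[o:6][n:9][c:1](-c2ccc(F)cc2)[c:4]1C(F)(F)F`. On each path two bonds form, and neither triple bond remains in the drawn product. On path 1 the methyl-bearing carbon ends up beside the aryl-bearing carbon, and the trifluoromethyl-bearing carbon ends up on the ring oxygen. On path 2 the methyl-bearing carbon is the one on the ring oxygen, and the trifluoromethyl-bearing carbon sits beside the aryl-bearing carbon.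

Which pairing would a chemist pick from the structures alone? The forecaster reasoned that the trifluoromethyl group would polarize the triple bond and that C4 would be left electron poor, but it probably mistook the direction, since this group usually makes the far carbon, here C2, the electron-poor end. On that premise, the forecaster thought that the oxygen end would be better matched with C4 and that C1 would pair with C2. The forecaster argued that the aryl-bearing C1 should stay away from the trifluoromethyl group on C4. The forecaster expected that path 1 would have the lower barrier, and it guessed a size for the gap.

What follows is electronic energy at ωB97M-V/def2-TZVP on geometries from B3LYP-D3(BJ)/def2-SVP in the gas phase wherever nothing else is named, with each barrier counted from the separated molecules. The blind forecast that path 1 would have the lower barrier does not hold: the barrier in electronic energy above the separated molecules at ωB97M-V/def2-TZVP//B3LYP-D3(BJ)/def2-SVP in the gas phase on path 1, 15.2 kcal/mol, is higher than that on path 2, 11.3 kcal/mol. For the separation of the two barriers, the blind forecast of 2.5 kcal/mol for the gap by which path 1 would lie below the other, both barriers taken in electronic energy above the separated molecules at ωB97M-V/def2-TZVP//B3LYP-D3(BJ)/def2-SVP in the gas phase, came out 6.4 kcal/mol too large.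

Let us now walk along each path to its saddle point. By bond order is meant the Wiberg bond order in the IAO basis, at B3LYP-D3(BJ)/def2-SVP. On both paths the reacting atoms form a ring of five atoms at the transition state. On path 1, how far have the new bonds C1-C2 and O6-C4 come? In the calculation, C1-C2 has covered 21% of the way to its product bond order at the transition state of path 1, and O6-C4 has covered 19% of the way to its product bond order. At the transition state of path 1, C1-C2 and O6-C4 are about equally far along.

On path 2 we put the same question to C1-C4 and O6-C2. Here C1-C4 has covered 20% of the way to its product bond order at the transition state of path 2, and O6-C2 has covered 18% of the way to its product bond order. C1-C4 and O6-C2 are about equally far along at the transition state of path 2. As for where each saddle point stands along its path, the transition state is early in both paths.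

Now we set the two paths side by side. Path 2 is favoured over path 1, of the paths computed: the barrier in electronic energy above the separated molecules at ωB97M-V/def2-TZVP//B3LYP-D3(BJ)/def2-SVP in the gas phase of path 2 lies 3.9 kcal/mol below that of path 1.

What do the two transition states look like next to each other? The two paths are about the same in the mean share of their change in bond order that the two forming bonds have made and the synchronicity, all at the transition state.

Then we turn to the two products on the board. The reaction energy in electronic energy between the separate, relaxed molecules of the two sides at ωB97M-V/def2-TZVP//B3LYP-D3(BJ)/def2-SVP in the gas phase on path 2, -87.7 kcal/mol, is lower than that on path 1, -81.2 kcal/mol.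

The same two transition states give us a second pair of barriers: the barrier in electronic energy above the separated molecules at B3LYP-D3(BJ)/def2-SVP in the gas phase on path 2, 7.6 kcal/mol, is lower than that on path 1, 11.9 kcal/mol.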